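`CO[C:8](=[CH2:3])[O:6][CH2:4][C:5](c1ccco1)=[CH2:2]`

The step has to make C3-C2 and break O6-C4: `CO[C:8](=[CH2:3])[O:6][CH2:4][C:5](c1ccco1)=[CH2:2]>>CO[C:8]([CH2:3][CH2:2][C:5](c1ccco1)=[CH2:4])=[O:6]`. The step drawn here, read from left to right, is a Claisen-type [3,3]-sigmatropic rearrangement of an allyl vinyl or allyl aryl ether, sulfide or amine. In the reactant, O6 links two alkene units. On one side it is bonded to C8, which carries a methoxy group and a double bond to the methylene carbon C3. On the other side it is bonded to the methylene carbon C4, and C4 is joined to C5. C5 carries a double bond to the methylene carbon C2 and a furan ring, attached through the ring carbon next to the ring oxygen. C3-C2 forms between the two methylene ends, and O6-C4 breaks. C8-O6 rises to a double bond, and C3-C8 drops to a single bond. C4-C5 rises to a double bond, and C5-C2 drops to a single bond. The product is a methyl ester with C8 as its carbonyl carbon and O6 as its carbonyl oxygen. A chain of two methylene carbons, C3 and C2, runs from C8 to C5, and C5 bears the furan ring and the terminal methylene carbon C4. The structures are the gas-phase ones throughout, and a solvent model is laid on them in single-point calculations; as its zero a barrier has the reactant at its lowest located minimum; all barriers rest on electronic energies from B3LYP-D3(BJ)/def2-SVP. In the gas phase this step's barrier is 21.4 kcal/mol; in a conductor-like polarizable continuum model of toluene it is 21.2 kcal/mol: a change of -0.2 kcal/mol. Across the 2,229 steps counted in this class, eight of ten shifts lie from -1.1 kcal/mol to -0.1 kcal/mol, around a median of -0.6 kcal/mol; this step is one of the counted; it lies within that span. For a further step that belongs to this class, to get the barrier in the conductor-like model of toluene, take 0.6 kcal/mol off the one in the gas phase; the margin on that is 0.5 kcal/mol, the span's greatest distance from the median; that margin is on the change of medium alone; with 0.5 kcal/mol of margin on 0.6 kcal/mol, eight cases of ten share the sign of the shift, while its size runs from -1.1 kcal/mol to -0.1 kcal/mol. Taking this step as the case, 21.4 kcal/mol less 0.6 kcal/mol is 20.8 kcal/mol, and the calculation in the conductor-like model of toluene has 21.2 kcal/mol, a distance of 0.4 kcal/mol, inside the margin; the barrier in the gas phase, left as it is, lies 0.2 kcal/mol from the value computed in the conductor-like model of toluene: nearer than the rule's estimate. The path computed for this step runs through the boat saddle point, though the chair is lower in energy.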